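`[CH:9]#[N+:4][O-:8].CC/[CH:6]=[CH:7]/C=O`

I start with the ring in which the bonds change. Five atoms: C9, N4, O8, C7, C6. Three of them come from `[CH:9]#[N+:4][O-:8]`, which carries a formal plus on N4 and a formal minus on O8. The other two are the alkene carbons of `CC/[CH:6]=[CH:7]/C=O`, with the ethyl group on C6 and the aldehyde group on C7. I join the ends. C9-C6 forms. O8-C7 forms. C9-N4 drops to a double bond. C6-C7 drops to a single bond. That gives `CC[C@@H]1C=NO[C@H]1C=O`. The step is clear to me.

Now the open questions. How high is the barrier? And which barrier do I mean, in which kind of energy, counted from where?

I fix a convention: unless something else is named, an energy here is an electronic energy at ωB97M-V/def2-TZVP on geometries from B3LYP-D3(BJ)/def2-SVP in the gas phase, and a barrier is counted from the separated molecules. For the saddle point the calculation finds a 14.5 kcal/mol barrier in electronic energy above the separated molecules at ωB97M-V/def2-TZVP//B3LYP-D3(BJ)/def2-SVP in the gas phase.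

Next I walk through the kinds of energy. With vibrations in their ground state I have a 16.0 kcal/mol barrier in electronic energy with zero-point energy above the separated molecules at ωB97M-V/def2-TZVP//B3LYP-D3(BJ)/def2-SVP in the gas phase. The thermal step comes next, and it leaves me with a 15.1 kcal/mol barrier in enthalpy above the separated molecules at ωB97M-V/def2-TZVP//B3LYP-D3(BJ)/def2-SVP in the gas phase. Then the free energy, computed as a 26.9 kcal/mol barrier in free energy (harmonic, 1 atm) above the separated molecules at ωB97M-V/def2-TZVP//B3LYP-D3(BJ)/def2-SVP in the gas phase.

What about the soft vibrations? In the treatment after Grimme, the entropy of each vibration is placed between that of a harmonic oscillator and that of a free rotor, the closer to the rotor the softer the vibration, while zero-point energy and enthalpy stay harmonic. Treated this way, the same saddle point has a 27.3 kcal/mol barrier in free energy (low modes after Grimme, 1 atm) above the separated molecules at ωB97M-V/def2-TZVP//B3LYP-D3(BJ)/def2-SVP in the gas phase.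

Then the standard state. I switch it and keep the harmonic treatment, and I get a 25.0 kcal/mol barrier in free energy (harmonic, 1 M) above the separated molecules at ωB97M-V/def2-TZVP//B3LYP-D3(BJ)/def2-SVP in the gas phase.

Last question: from where do I count? The two partners can form a complex, and that is a zero of its own. From there the saddle point stands at a 16.7 kcal/mol barrier in electronic energy above the complex of the two partners at ωB97M-V/def2-TZVP//B3LYP-D3(BJ)/def2-SVP in the gas phase. In free energy the same zero yields a 20.5 kcal/mol barrier in free energy (harmonic, 1 M) above the complex of the two partners at ωB97M-V/def2-TZVP//B3LYP-D3(BJ)/def2-SVP in the gas phase. How far apart do the two zeros lie at the level of the geometry? There, counted from the complex of the two partners the barrier in electronic energy at B3LYP-D3(BJ)/def2-SVP in the gas phase is 3.5 kcal/mol higher than counted from the separated molecules. One caution: in a basis of this size each partner borrows the other's basis functions once the two are close, which lowers the complex and the transition state by a few kcal/mol against the separated molecules (basis-set superposition).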